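`CC[C:1]#[N+:9][N-:2]C.C/[CH:8]=[CH:6]\CC#N`

On the left-hand partner, C1 carries an ethyl group and is drawn with a triple bond to N9, which bears the formal positive charge. N9 is bonded to N2, which bears the formal negative charge and carries a methyl group. On the other partner, C6 and C8 share a double bond, drawn with its two groups cis: C8 carries a methyl group, and C6 carries a methylene group that ends in the cyano group. The cyano group therefore stands one atom away from C6 and sits on no reacting atom.

The reaction as drawn is `CC[C:1]#[N+:9][N-:2]C.C/[CH:8]=[CH:6]\CC#N>>CC[C:1]1=[N:9][N:2](C)[C@H:8](C)[C@@H:6]1CC#N`. As drawn, from left to right, this step is a 1,3-dipolar cycloaddition of a nitrile imine to an alkene.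

Two bonds form, C1-C6 and N2-C8, and with N9 between C1 and N2 they close a ring of five atoms. In the product as drawn, C1-N9 is a double bond and C6-C8 is a single bond, while N9-N2 is drawn single on both sides. No formal charge remains in the product, and C6 and C8 are stereocentres there. The ethyl, methyl and cyanomethyl groups all stay on the atoms that carry them.

To follow the path between these structures, one convention is needed: unless something else is named, barriers are counted from the complex of the two partners and given in electronic energy, in the gas phase, at B3LYP-D3(BJ)/def2-SVP. Throughout, the bond orders are of Wiberg's kind, in the IAO basis and the charges are IAO charges.

The atoms to look at are the two pairs that the new bonds join, C1 with C6 and N2 with C8. 24% into the stretch of the path in which the bonds change, the electronic energy at B3LYP-D3(BJ)/def2-SVP in the gas phase stands at 7.8 kcal/mol above the complex of the two partners; C1-C6 is 2.54 Å long (bond order 0.13), N2-C8 is 2.44 Å long (0.14).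

Where does the transition state lie? The transition state comes at 37% of the stretch of the path in which the bonds change. Judged by how far the bond changes have come at the transition state, 25% on average (under 40% early, over 60% late), the transition state is early; the per cent of the stretch says where it lies on the way, which is another measure.

How high is that transition state? The calculation gives a barrier of 9.0 kcal/mol in electronic energy above the complex of the two partners at B3LYP-D3(BJ)/def2-SVP in the gas phase, and beside it stands a barrier of 11.2 kcal/mol in electronic energy above the complex of the two partners at ωB97M-V/def2-TZVP//B3LYP-D3(BJ)/def2-SVP in the gas phase.

Do C1-C6 and N2-C8 change together or one after the other? Along the path C1-C6 and N2-C8 change together. In the calculation, the path has a single stage. For the two new bonds taken singly, C1-C6 is half changed at 54% of the stretch of the path in which the bonds change, and N2-C8 is half changed at 56% of that stretch.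

Beyond the transition state, the atoms to look at are again C1 and C6, N2 and C8. 77% into the stretch of the path in which the bonds change, the electronic energy at B3LYP-D3(BJ)/def2-SVP in the gas phase stands at 14.6 kcal/mol below the complex of the two partners; C1-C6 is 1.90 Å long (bond order 0.78), N2-C8 is 1.85 Å long (0.74). From the point at 77% of that stretch the energy has 42.8 kcal/mol yet to fall to the minimum at the product end of the path. The calculation assigns the step a -57.4 kcal/mol reaction energy in electronic energy between the minima at the two ends of the path at B3LYP-D3(BJ)/def2-SVP in the gas phase.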